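`C[NH:12][C:2](=[O:8])[CH2:5][C:11]#N` is where the first reaction starts. `CC[C:9](=O)[NH:10][CH3:13]` is where the second reaction starts. I take them one at a time and commit to each reading.

I begin with a methyl group on N12. N12 carries one hydrogen and is bonded to C2. C2 is the carbonyl carbon, and O8 is its oxygen. That makes a secondary amide. On its other side C2 is bonded to C5, a methylene carbon. C5 bears the cyano group, with C11 as the cyano carbon. The nitrogen of that group has no label. I count seven heavy atoms: six in a chain and O8 branching off C2. I count six bonds to hydrogen: three on the methyl group, one on N12, two on C5.

Now the arrow. The whole step is `C[NH:12][C:2](=[O:8])[CH2:5][C:11]#N>>[O:8]=[C:2]=[CH2:5].C[NH:12][C:11]#N`. Two molecules stand on the right. One is `C=C=O`, a ketene. The other is `CNC#N`, methyl cyanamide.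

N12-C2 breaks, and the amide is gone. C5-C11 breaks, and the cyano group leaves C5. N12-C11 forms, and the cyano group now sits on N12. That is one bond formed and two broken. C5-C2 rises to a double bond. C2 and O8 are drawn with a double bond on both sides of the arrow. C2 ends with two double bonds, one to C5 and one to O8. The cyano group stays whole: C11 keeps its triple bond to the unlabelled nitrogen. Every hydrogen stays where it was. N12 keeps its methyl group and its hydrogen, and C5 keeps both of its hydrogens. I read the step as a swap of partners. N12 gives up C2 and takes C11. C5 gives up C11 and holds on to C2. At the saddle point of the calculation, four of the five named atoms form a ring: N12, C2, C5 and C11. O8 lies outside that ring.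

Now the second drawing. An ethyl group sits on C9, the carbonyl carbon. Its oxygen has no label. N10 is bonded to C9 and carries one hydrogen. C13 is a methyl carbon on N10, and H13 is one of its three hydrogens. That makes a secondary amide again, with a methyl group on its nitrogen. I count six heavy atoms. I count nine bonds to hydrogen: five on the ethyl group, one on N10, three on C13.

Its arrow gives `CC[C:9](=O)[NH:10][CH3:13]>>CC[CH:9]=O.[NH:10]=[CH2:13]`. On the right stand `CCC=O`, which is propanal, and `C=N`, which is methanimine.

C9-N10 breaks, and again the amide is gone. C13-H13 breaks, and H13 leaves the methyl carbon. C9-H13 forms, and H13 now sits on the carbonyl carbon. Again that is one bond formed and two broken. N10-C13 rises to a double bond. The carbonyl group stays, and C9 now heads an aldehyde. The ethyl group stays on C9. N10 keeps its hydrogen, and C13 keeps the other two of its hydrogens. Nine bonds to hydrogen stand on the right too, and one of them is new. I read a swap of partners here as well. C9 gives up N10 and takes H13. C13 gives up H13 and holds on to N10. The calculation's saddle point has these reacting atoms in a ring of four: C9, N10, C13 and H13.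

I set the two drawings side by side. Each is an amide with a methyl group on its nitrogen and one hydrogen there. Each loses its amide bond. Each has four carbons and one oxygen. Each ends with two molecules, and neither of the pairs holds an amide. They part in much else. The first carries a cyano group beside its carbonyl, the second an ethyl group. The first has a second nitrogen. In the first reaction the atom that changes partners is a carbon with its cyano nitrogen attached. In the second reaction it is a lone hydrogen. The methyl group of the first reaction stands by, and the methyl group of the second gives up a hydrogen. The ends differ too: a ketene and a cyanamide on one side, an aldehyde and an imine on the other.

Holding both drawings in view, I note that in the second reaction a hydrogen is among the atoms whose bonds form or break, in the first reaction none is; both start from one molecule and end as more than one; the two are paired because their electronic barriers lie within 5.0 kcal/mol, their heavy atoms within three, they share no molecule and are not of one class.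

Each arrow carries one neutral molecule to two neutral molecules.

All barriers here stand at ωB97M-V/def2-TZVP on geometries from B3LYP-D3(BJ)/def2-SVP in the gas phase; each barrier is counted from the minimum at the reactant end of the path. A frequency calculation at B3LYP-D3(BJ)/def2-SVP gives the zero-point and thermal terms; the temperature is 298.15 K.

From electronic energy to free energy, the first reaction's barrier in kcal/mol reads 89.9 (electronic energy), 87.8 (zero-point energy added), 87.4 (enthalpy), 89.0 (free energy, harmonic, 1 atm), 88.5 (free energy, low modes after Grimme, 1 M).

The barrier of the second reaction, kind by kind, in kcal/mol: 93.7 (electronic energy), 89.8 (with zero-point energy), 89.4 (enthalpy), 91.0 (free energy, harmonic, 1 atm), 90.5 (free energy, low modes after Grimme, 1 M).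

Each drawing has one molecule on the left of the arrow.

From 1 atm to 1 M neither free-energy barrier moves: in each reaction one species becomes one saddle point. The low modes' treatment after Grimme moves the first reaction's barrier by about -0.6 and the second's by about -0.6 kcal/mol in the last step, apart from the standard state.

The second reaction's barrier is the higher in both: by 3.8 kcal/mol in electronic energy and by 2.0 kcal/mol in free energy (low modes after Grimme, 1 M), a gap narrower by 1.8 kcal/mol.

Zero-point energy gives +1.8, the step to enthalpy 0.0, the step to free energy 0.0 and the last step 0.0 kcal/mol to the first reaction's barrier less the second's: in sum +1.8 kcal/mol, from -3.8 kcal/mol in electronic energy to -2.0 kcal/mol in free energy (low modes after Grimme, 1 M); a plus raises the first reaction's barrier against the second's.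

The largest of the four parts is that of zero-point energy; that step leads in 81 of every 100 pairs of this kind (a hydrogen at the changing bonds in one reaction alone; both from one molecule to more than one) drawn as this one is, computed alike, in which one step leads at all.

Adding zero-point energy moves the second reaction's barrier by -3.9 and the first reaction's by -2.1 kcal/mol: the second reaction's step is the lower by 1.8 kcal/mol.

In the second reaction, C13-H13 sits in the methyl group on N10, and it breaks there.

Above 2,500 cm-1 the first reaction has six modes in the reactant and six at the saddle point, the second nine and eight; in both the first count equals the number of bonds to hydrogen atoms; the second reaction has one such mode fewer at its saddle point and one bond to hydrogen that breaks, C13-H13; the first reaction has none fewer and none that breaks.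

I sort the two drawings into bonds to hydrogen and everything else, and in the calculation the first reaction's zero-point step has +0.1 from the modes above 2,500 cm-1 and -2.2 kcal/mol from all other modes together, the second's -4.4 and +0.5 kcal/mol: the part of the modes above 2,500 cm-1 is the lower in the second reaction, by 4.5 kcal/mol.

My pair carries H13 from C13 to C9 in the second reaction, and the zero-point step is the lower where a hydrogen is among the atoms whose bonds form or break, as in 82 of 100 pairs of this kind; here every pair of the kind is counted, whichever step leads, and only the two zero-point steps are compared.

The modes above 2,500 cm-1 are the stretches of the bonds to hydrogen; in the second reaction the hydrogen whose bond breaks has no such stretch at the saddle point, and that stretch's zero-point energy comes off the barrier; all other modes together take back 2.7 kcal/mol of the 4.5 kcal/mol that the modes above 2,500 cm-1 put between the two zero-point steps.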